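Which bonds have to be made and broken in the step `[CH2:9]=[N+:3]=[N-:2].c1coc([C:1]#[CH:6])n1>>c1coc([C:1]2=[CH:6][N:2]=[N:3][CH2:9]2)n1`, and what stands at each reacting atom?

The step drawn here, read from left to right, is a 1,3-dipolar cycloaddition of a diazo compound to an alkyne.

The bonds to be made are C9-C1 and N2-C6. No atom leaves its partner: C9-N3 drops to a single bond and C1-C6 drops to a double bond. The first molecule is diazomethane, `[CH2:9]=[N+:3]=[N-:2]`. Its C9 is a methylene end with two hydrogens, double-bonded to N3, which carries the formal positive charge, and N2 is the terminal nitrogen with the formal negative charge. The second molecule, `[CH:6]#[C:1]c1ncco1`, is an oxazole with an ethynyl group on the ring carbon between its oxygen and its nitrogen. C1 is the alkyne carbon bonded to that ring carbon, and C6 is the terminal alkyne carbon with one hydrogen. The product is `[CH:6]1=[C:1](c2ncco2)[CH2:9][N:3]=[N:2]1`, a new ring of the atoms C1, C6, N2, N3 and C9 that carries no formal charge, with the oxazole on C1.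

Barriers are heights above the separated molecules; nothing was optimised in a solvent model: the gas-phase geometries are kept, and the energy in such a model is computed on them as they are; barriers are told in electronic energy, at B3LYP-D3(BJ)/def2-SVP.

This step has a barrier of 10.3 kcal/mol in a conductor-like polarizable continuum model of acetonitrile and one of 9.1 kcal/mol in the SMD (solvation model based on density) continuum model of acetonitrile, and the shift is -1.2 kcal/mol.

With 520 steps of this class counted, the same change of model shifts the barrier by -0.8 kcal/mol in the median, and by -1.3 kcal/mol to -0.2 kcal/mol in eight of ten; this step, itself counted, lies within that span.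

With a further step of the class in view, to get the barrier in the SMD model of acetonitrile, take 0.8 kcal/mol off the one in the conductor-like model of acetonitrile, plus or minus 0.6 kcal/mol (so far does the span reach from its median); such a margin leaves each model's own error aside; at 0.6 kcal/mol the margin is over half of the median's 0.8 kcal/mol: the rule says which way the barrier shifts rather than how far.

On the present step 10.3 kcal/mol less 0.8 kcal/mol comes out at 9.5 kcal/mol, while the SMD model of acetonitrile gives 9.1 kcal/mol; the two lie 0.4 kcal/mol apart, inside the margin; with nothing taken off the gap would be 1.2 kcal/mol.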